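A carbonyl group and a trimethylsilylmethyl group sit on neighbouring carbons of the four-membered ring in the reactant: `C[Si](C)(C)C[C@H:4]1[CH2:6][CH2:7][C:1]1=O>>C[Si](C)(C)C[CH:4]=[C:1]=O.[CH2:6]=[CH2:7]`. As drawn, from left to right, this step is a [2+2] cycloreversion of a cyclobutanone to a ketene and an alkene. The ring of the cyclobutanone consists of four carbons, joined in the sequence C1, C4, C6, C7 and closed by the bond from C7 to C1. C1 is the carbonyl carbon: it bears the oxygen through a double bond, carries no hydrogen, and its two ring bonds join it to C4 and C7. C4 bears one hydrogen and the ring's one substituent, a methylene group that links it to a silicon atom with three methyl groups. The silicon atom thus stands outside the ring, one carbon away from C4. C4 is also the stereocentre of the molecule, with its configuration given in the drawing. C6 and C7 are methylene groups, each with two hydrogens and no substituent; C6 is bonded to C4, and C7 is bonded to C1. All four ring bonds change in this step. C4-C6 breaks and C7-C1 breaks; these two bonds are the links between the two methylene carbons and the rest of the ring. C4-C1 rises to a double bond, and C6-C7 rises to a double bond. The one ring thereby gives two open molecules. In the ketene, C1 bears two double bonds, one to the oxygen and one to C4, while C4 keeps its hydrogen and the trimethylsilylmethyl group, and the stereocentre at C4 is gone. In ethene, C6 and C7 each bear two hydrogens and share the new double bond. Both barriers count from the reactant at its lowest located minimum, at B3LYP-D3(BJ)/def2-SVP in the gas phase, with geometries and harmonic frequencies of that level; in this class one molecule passes through the saddle point. Added here is the change in zero-point energy, the energy that a molecule's vibrations keep even at absolute zero. This reaction's barrier: 49.3 kcal/mol in electronic energy, 46.5 kcal/mol with zero-point energy; the correction is -2.8 kcal/mol. 44 reactions counted for the class: a median correction of -2.2 kcal/mol, four in five between -2.6 kcal/mol and -2.0 kcal/mol. What to try on a further reaction of the class: take off 2.2 kcal/mol, allow a margin of 0.4 kcal/mol; at least four cases in five stayed inside that. 49.3 kcal/mol less 2.2 kcal/mol leaves 47.1 kcal/mol; computed: 46.5 kcal/mol; the gap, 0.6 kcal/mol, lies outside the margin.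

How often such an estimate holds was counted on some computed cases of the class; for further cases it may hold less often.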